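What happens to the barrier of this cycloaddition when the ethyl group on the azide is replaced by a methylsulfonyl group?

Let us begin with what the drawings tell us. The ethyl member runs as `CC[N:5]=[N+:1]=[N-:6].Brc1ccc([C:9]#[CH:3])cc1>>CC[n:5]1[n:1][n:6][cH:3][c:9]1-c1ccc(Br)cc1`, and the methylsulfonyl member runs as `CS(=O)(=O)[N:5]=[N+:1]=[N-:6].Brc1ccc([C:9]#[CH:3])cc1>>CS(=O)(=O)[n:5]1[n:1][n:6][cH:3][c:9]1-c1ccc(Br)cc1`. Both members share the alkyne, with its bromine-bearing aryl ring on C9 and a hydrogen on C3. The azide chain runs N5, N1, N6, and the varied group sits on N5. That places it directly on an atom that gains a bond: N5-C9 forms, and N6-C3 forms at the other end of the azide. These two new bonds close a five-membered ring, and the group on N5 and the aryl ring on C9 end up on neighbouring ring atoms.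

The forecaster reasoned that the bromine would leave the alkyne modestly electron-poor. It reasoned that such an alkyne would pair best with an azide donating from its occupied orbital. An ethyl group was thought to be a weak donor that would leave the azide its normal frontier gap. The methylsulfonyl group should lower both frontier orbitals of the azide and should pull electron density away from N5 and N6. The forecaster argued that this would shut down the azide-donating interaction, and that the reverse interaction would only partly compensate. The forecaster expected the ethyl member to have the lower barrier. It guessed a size for the gap as well.

Now for the calculation: energies are given in electronic energy at ωB97M-V/def2-TZVP//B3LYP-D3(BJ)/def2-SVP in the gas phase and a barrier is counted from the separated molecules, unless something else is named. The blind forecast that the ethyl member would have the lower barrier holds: the barrier in electronic energy above the separated molecules at ωB97M-V/def2-TZVP//B3LYP-D3(BJ)/def2-SVP in the gas phase for the ethyl member, 18.2 kcal/mol, is lower than that for the methylsulfonyl member, 20.3 kcal/mol. The blind forecast of 3.0 kcal/mol for the gap by which the ethyl member would lie below the other, both barriers taken in electronic energy above the separated molecules at ωB97M-V/def2-TZVP//B3LYP-D3(BJ)/def2-SVP in the gas phase, came out 0.9 kcal/mol too large, which counts as a hit. For the pair as a whole, the barrier in electronic energy above the separated molecules at ωB97M-V/def2-TZVP//B3LYP-D3(BJ)/def2-SVP in the gas phase of the ethyl member lies 2.1 kcal/mol below that of the methylsulfonyl member.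

Now look at each transition state. The group stands on N5. The bond to ask about next is N5-C9. N5-C9 at the transition state of the ethyl member, 2.23 Å, is shorter than that bond at the transition state of the methylsulfonyl member, 2.31 Å. Then comes the bond at the other end of the azide, N6-C3. N6-C3 at the transition state of the methylsulfonyl member, 2.03 Å, is shorter than that bond at the transition state of the ethyl member, 2.13 Å. Within a single saddle point the two new bonds can also be set against each other. N6-C3 at the transition state of the ethyl member, 2.13 Å, is shorter than N5-C9, 2.23 Å. N5-C9 at the transition state of the methylsulfonyl member, 2.31 Å, is longer than N6-C3, 2.03 Å.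

By bond order is meant the Wiberg bond order in the IAO basis, at B3LYP-D3(BJ)/def2-SVP. On that measure, N6-C3 and N5-C9 are about equally far along at the transition state of the ethyl member. Across the pair, the two members are about the same in the share of its change in bond order that N5-C9 has made and the share of its change in bond order that N6-C3 has made, all at the transition state. The transition state is early in both members.

Where does the step end? Both members arrive at a triazole ring, the ethyl product `CCn1nncc1-c1ccc(Br)cc1` and the methylsulfonyl product `CS(=O)(=O)n1nncc1-c1ccc(Br)cc1`. The reaction energy in electronic energy between the separate, relaxed molecules of the two sides at ωB97M-V/def2-TZVP//B3LYP-D3(BJ)/def2-SVP in the gas phase for the ethyl member, -74.3 kcal/mol, is lower than that for the methylsulfonyl member, -63.4 kcal/mol. Beside these stands a second pair of barriers: the barrier in electronic energy above the separated molecules at B3LYP-D3(BJ)/def2-SVP in the gas phase for the methylsulfonyl member, 12.3 kcal/mol, and that for the ethyl member, 12.6 kcal/mol, are about the same.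

Which bond length at the transition state goes along with the barrier in this pair?

In this pair the lower barrier in electronic energy above the separated molecules at ωB97M-V/def2-TZVP//B3LYP-D3(BJ)/def2-SVP in the gas phase goes with the longer N6-C3 distance at the transition state.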